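In `N#C/[CH:2]=[CH:4]/[CH2:6][B:1](Cl)Cl>>N#C[C@H:2]([CH:4]=[CH2:6])[B:1](Cl)Cl`, boron B1 carries two chlorines and stands on the methylene carbon C6, while the cyano group sits on C2. A double bond joins C2 to C4, and C4 links that alkene to C6. On the right of the arrow, B1 stands on C2 beside the cyano group, and C4 and C6 make up a terminal vinyl group. The step drawn here, read from left to right, is a 1,3-borotropic shift of an allylboron compound. B1-C2 forms and B1-C6 breaks. C6-C4 rises to a double bond, and C4-C2 drops to a single bond.

From the structures one would expect the two chlorines to donate lone-pair density into the empty p orbital of B1, which should blunt its Lewis acidity and raise the barrier. The forecaster reasoned that the cyano group depletes pi density at the carbon that boron must attack. That effect should push the barrier up further. The forecaster also reasoned that the reactant enjoys conjugation between the cyano group and the internal alkene, whereas the product would have only an isolated terminal vinyl group. The forecaster expected the loss of conjugation and of alkene substitution to outweigh any compensation from the new carbon-boron bond at the substituted carbon, and it concluded that the product would lie above the reactant.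

The height of this saddle point can be quoted as several numbers, each correct for its own kind of energy. Unless something else is named, an energy here is an electronic energy at ωB97M-V/def2-TZVP on geometries from B3LYP-D3(BJ)/def2-SVP in the gas phase, and a barrier is counted from the reactant at its lowest located minimum. The calculation starts from a barrier of 26.2 kcal/mol in electronic energy above the reactant at its lowest located minimum at ωB97M-V/def2-TZVP//B3LYP-D3(BJ)/def2-SVP in the gas phase. On the height of this climb, the blind forecast of 20.0 kcal/mol for the barrier in electronic energy above the reactant at its lowest located minimum at ωB97M-V/def2-TZVP//B3LYP-D3(BJ)/def2-SVP in the gas phase came out 6.2 kcal/mol too low. With zero-point energy included, the step has a barrier of 26.0 kcal/mol in electronic energy with zero-point energy above the reactant at its lowest located minimum at ωB97M-V/def2-TZVP//B3LYP-D3(BJ)/def2-SVP in the gas phase. The enthalpy scale carries a barrier of 25.4 kcal/mol in enthalpy above the reactant at its lowest located minimum at ωB97M-V/def2-TZVP//B3LYP-D3(BJ)/def2-SVP in the gas phase. Going from electronic energy to free energy (harmonic, 1 atm) at B3LYP-D3(BJ)/def2-SVP in the gas phase raises the barrier, counted from the reactant at its lowest located minimum, by 1.8 kcal/mol. On that free-energy scale, the step has a barrier of 28.0 kcal/mol in free energy (harmonic, 1 atm) above the reactant at its lowest located minimum at ωB97M-V/def2-TZVP//B3LYP-D3(BJ)/def2-SVP in the gas phase. Treating the low modes after Grimme yields a barrier of 27.1 kcal/mol in free energy (low modes after Grimme, 1 atm) above the reactant at its lowest located minimum at ωB97M-V/def2-TZVP//B3LYP-D3(BJ)/def2-SVP in the gas phase.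

The standard state of a free energy names the reference to which each species is referred: a fixed pressure for a gas, a fixed molar concentration for a dissolved species. Referred to the molar standard state, the harmonic treatment has a barrier of 28.0 kcal/mol in free energy (harmonic, 1 M) above the reactant at its lowest located minimum at ωB97M-V/def2-TZVP//B3LYP-D3(BJ)/def2-SVP in the gas phase. The treatment of low modes after Grimme there has a barrier of 27.1 kcal/mol in free energy (low modes after Grimme, 1 M) above the reactant at its lowest located minimum at ωB97M-V/def2-TZVP//B3LYP-D3(BJ)/def2-SVP in the gas phase.

The path ends at the vinyl compound. The step has a reaction energy in electronic energy between the minima at the two ends of the path at B3LYP-D3(BJ)/def2-SVP in the gas phase that comes to 6.2 kcal/mol. It also has a reaction energy in electronic energy between the minima at the two ends of the path at ωB97M-V/def2-TZVP//B3LYP-D3(BJ)/def2-SVP in the gas phase that comes to 5.1 kcal/mol. The calculation adds a reaction energy in electronic energy between the separate, relaxed molecules of the two sides at ωB97M-V/def2-TZVP//B3LYP-D3(BJ)/def2-SVP in the gas phase that comes to 4.3 kcal/mol. The blind forecast of 4.0 kcal/mol for the reaction energy in electronic energy between the separate, relaxed molecules of the two sides at ωB97M-V/def2-TZVP//B3LYP-D3(BJ)/def2-SVP in the gas phase came out 0.3 kcal/mol too low, which counts as a hit.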